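Bonds to make and break in `CC(c1cc(c([CH:2]=[O:5])c2C(C(=C(C)C(=O)c21)O)=O)O)C.[OH:1][C:11](=O)[C@H]1[N:10](CCC1)/[CH:7]=[CH:4]/C>>O=C1c2c(c(cc(C(C)C)c2C(C(C)=C1O)=O)O)[C@H:2]([C@H:4](C)/[CH:7]=[N+:10]1/[C@@H](CCC1)[C:11]([O-:1])=O)[OH:5]`: C2-C4 forms, O5-H1 forms, H1-O1 breaks.

What happens here is an addition of a proline enamine to an aldehyde.

Reading the drawing: C2 is the aldehyde carbon on the aromatic ring of the substrate, double-bonded to O5. C4 carries the methyl group and is double-bonded to C7, and C7 sits on N10 of the proline ring. H1 sits on O1 in the carboxylic acid of the propanal proline enamine. In the product the former H1 sits on O5, and C2 carries that hydroxyl group. C2-O5 drops to a single bond, C7-C4 falls to a single bond, and N10-C7 turns into a double bond. N10 carries a positive formal charge in the product, and O1 a negative one.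

Open questions: how high is the saddle point of this step, and can one number say it? Which kind of energy, and counted from where?

A convention before any energy: the measure is gas-phase electronic energy, from the separate molecules, unless said otherwise. The coordinates and energies were taken from the neural network potential OrbMol v2. The calculation gives the step a barrier of 5.7 kcal/mol, in electronic energy, above the isolated molecules. The barrier is that of a single starting conformer.

Next, the kind of energy. Low modes after Grimme: each vibration's entropy lies between that of a harmonic oscillator and that of a free rotor, the softer the vibration the closer to the rotor, while zero-point energy and enthalpy stay harmonic. In free energy (298 K and 1 atm, low modes treated after Grimme), the barrier from the isolated molecules lies 15.7 kcal/mol above its value in electronic energy. The computed step then shows a barrier of 21.4 kcal/mol, in free energy, above the separated molecules.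

Then the zero: two molecules apart are one place to count from, and the two lying together in one minimum are another. The electronic barrier is 10.1 kcal/mol higher from the complex of both partners than from the separated molecules. The pair faces a barrier of 15.8 kcal/mol, in electronic energy, above the two partners' complex. The free-energy counterpart is a barrier of 16.9 kcal/mol, in free energy, above the two partners' complex.

The step shows a 0.9 kcal/mol reaction energy, in electronic energy, from the first minimum to the last (the zero here is the complex, not the isolated molecules). The potential was trained to match ωB97M-V/def2-TZVPD. A correction fitted to DFT on like steps lowered the energy of the saddle point by three tenths of a kcal/mol. Zero-point energy is not part of the electronic energies, while a hydrogen moves in this step. Not drawn is a hydrogen bond at all three points, from a hydroxyl hydrogen of the substrate to O5.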